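`C[C@@H:2]([O:6]N)[C@@H:1](O)[CH2:3]O`

As drawn, the reactant carries a methyl group and the aminooxy group on C2, the latter attached through O6. The neighbouring C1 carries a hydroxyl group and the hydroxymethyl group, the latter attached through C3. The reaction is `C[C@@H:2]([O:6]N)[C@@H:1](O)[CH2:3]O>>C[C@H:2]([CH2:3]O)[C@H:1](O)[O:6]N`. On the right-hand side, C1 bears the hydroxyl group and O6, while C2 bears the methyl group and C3. Two bonds therefore break, C1-C3 and C2-O6, and two bonds form, C2-C3 and C1-O6. C1 and C2 stay bonded to each other, so the two groups trade places across that pair of carbons. At the transition state the reacting atoms form a ring of four atoms.

The forecaster reasoned that a double shift on a neutral, closed-shell backbone would be expensive. It argued that two bonds would have to stretch to bridging geometries at once with no help from charge separation. The forecaster expected a barrier far above that of an ordinary pericyclic step. The forecaster reasoned that lone pairs would let O6 bridge two carbons more readily than the saturated C3 could. It expected C2-O6 to loosen and O6 to slide toward C1 first, with C3 moving across only later. That asynchrony would give the path two recognizable stages. The forecaster reasoned that two oxygens on C1 would make the product a little lower than the reactant, and that the transition state would be central.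

In what follows, barriers are counted from the minimum at the reactant end of the path; unless something else is named they are given in electronic energy, in the gas phase, at B3LYP-D3(BJ)/def2-SVP. Throughout, by bond order is meant the Wiberg bond order in the IAO basis.

Along the climb, C1-C3 and C2-O6 are the bonds to read: at 26% of the stretch of the path in which the bonds change the electronic energy at B3LYP-D3(BJ)/def2-SVP in the gas phase is 77.5 kcal/mol above the minimum at the reactant end of the path, with C2-C3 at 2.31 Å (bond order 0.11), C1-O6 at 2.43 Å (0.03), C1-C3 at 2.08 Å (0.59), C2-O6 at 1.91 Å (0.58).

Where does the transition state lie? The transition state comes at 44% of the stretch of the path in which the bonds change. The blind forecast that the transition state would be central holds: judged by how far the bond changes have come at the transition state, 49% on average (under 40% early, over 60% late), the transition state is central; the per cent of the stretch says where it lies on the way, which is another measure.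

How high is the barrier? The calculation gives a barrier of 99.6 kcal/mol in electronic energy above the minimum at the reactant end of the path at ωB97M-V/def2-TZVP//B3LYP-D3(BJ)/def2-SVP in the gas phase. Beside it stands a barrier of 93.2 kcal/mol in electronic energy above the minimum at the reactant end of the path at B3LYP-D3(BJ)/def2-SVP in the gas phase. The blind forecast of 55.0 kcal/mol for the barrier in electronic energy above the minimum at the reactant end of the path at B3LYP-D3(BJ)/def2-SVP in the gas phase lies 38.2 kcal/mol under the calculated value.

Do the bonds change together or one after the other? Along the path C1-C3 changes before C1-O6, and along the path C1-O6 lags behind C2-O6. For the pair of bonds C2-O6 and C2-C3, the blind forecast that C2-O6 would change before C2-C3 along the path has the numbers leaning in its favour: on the climb they put C2-O6 ahead, though not by enough on every measure for a firm call. Regarding the shape of the path, the forecast that the path would run in two stages does not hold: along the path the bonds change in one stage.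

The atoms to look at now are those of C2-C3 and C1-O6: at 100% of the stretch of the path in which the bonds change the electronic energy at B3LYP-D3(BJ)/def2-SVP in the gas phase is 20.3 kcal/mol above the minimum at the reactant end of the path, with C2-C3 at 1.56 Å (bond order 0.97), C1-O6 at 1.77 Å (0.73), C1-C3 at 2.50 Å (0.01), C2-O6 at 2.47 Å (0.01). The forecast that O6 would slide toward C1 before C3 moved across does not hold: here, as on the climb, C2-C3 is further formed than C1-O6.

At 100% of that stretch the path is not yet at its end: the energy there lies 24.1 kcal/mol above the minimum at the product end of the path. The calculation finds a -3.8 kcal/mol reaction energy in electronic energy between the minima at the two ends of the path at B3LYP-D3(BJ)/def2-SVP in the gas phase.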